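Notes to self, starting from the groups. In `CC[CH:9]=[C:1]=O` the ethyl group sits directly on C9, which also carries one hydrogen and is double-bonded to C1. C1 is the middle carbon of this ketene, with its oxygen on the other side. In `CC(C)C=[C:2]=[O:7]` the isopropyl group sits on the unlabelled end carbon, which also carries one hydrogen and is double-bonded to C2. C2 is the middle carbon here, with O7 on its other side. The ethyl group is thus attached to a reacting atom, while the isopropyl group stands one atom away from C2.

The step as drawn: `CC[CH:9]=[C:1]=O.CC(C)C=[C:2]=[O:7]>>CC[C@@H:9]1[C:1](=O)[O:7]/[C:2]1=C/C(C)C`.

The step drawn here, read from left to right, is a [2+2] cycloaddition of two ketenes to a 4-alkylidene beta-lactone (the diketene type).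

Each ketene contributes a different double bond. The ethyl-bearing ketene reacts through C9-C1, and its carbon-oxygen double bond stays as drawn. The isopropyl-bearing ketene reacts through C2-O7, and the carbon-carbon double bond at C2 stays as drawn. Two bonds form. C9-C2 forms between the substituted end carbon of the ethyl-bearing ketene and the middle carbon of its partner. C1-O7 forms between the middle carbon of the ethyl-bearing ketene and the oxygen of its partner. C9-C1 drops to a single bond, and C2-O7 drops to a single bond. Every atom of both molecules ends up in the product, and each hydrogen stays on its carbon.

The new feature of `CC[C@@H:9]1[C:1](=O)[O:7]/[C:2]1=C/C(C)C` is a four-membered ring of three carbons and one oxygen. C9 now bears the ethyl group and one hydrogen and is a stereocentre. C1 bears its oxygen outside the ring as a carbonyl group, and with O7 it makes up a cyclic ester group. C2 bears the double bond outside the ring, which leads to the carbon carrying the isopropyl group.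

In this class two molecules meet at the saddle point; level, geometries and harmonic frequencies: B3LYP-D3(BJ)/def2-SVP; ideal gases, 298.15 K, 1 atm each; barriers count from the separated molecules.

From electronic to Gibbs free energy a barrier adds three changes: zero-point energy, thermal enthalpy, and entropy times minus the temperature.

A correction of +14.4 kcal/mol leads from 18.7 kcal/mol in electronic energy to 33.1 kcal/mol in free energy.

By itself the entropy term is +13.7 kcal/mol: two molecules that moved freely are one unit at the saddle point, and that motion is now vibration.

272 reactions of the class are counted: their median correction is +14.0 kcal/mol, and four of five run from +13.1 kcal/mol to +14.9 kcal/mol; here it lies inside that range.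

A margin of 0.9 kcal/mol around the electronic barrier plus 14.0 kcal/mol took in at least four in five of these reactions: keep it for a further reaction.

18.7 kcal/mol plus 14.0 kcal/mol makes 32.7 kcal/mol; computed: 33.1 kcal/mol; the gap, 0.4 kcal/mol, lies inside the margin.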